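`C[C@H]1O[C@@H](O[C@@H]2[C@@H](O)[C@H](N)C[C@H](N)[C@H]2[O:9][C@H:7]2[O:3][C@H:8]([CH2:4]N)[CH2:1][CH2:2][C@H:6]2[NH2:5])[C@@H](O)[C@@H](O)[C@@H]1N`

Start with the rings, and you find a chain of them. A central carbon ring carries a hydroxyl group and amine groups, and from neighbouring carbons it sends out oxygen bridges to a ring on each side. Each outer ring holds a ring oxygen, and each bridge ends on the ring carbon beside that oxygen. The outer ring at the start of the drawing carries a methyl group, hydroxyl groups and an amine group. The other outer ring, joined through O9, is the one to watch. Here is the whole molecule.

`C[C@H]1O[C@@H](O[C@@H]2[C@@H](O)[C@H](N)C[C@H](N)[C@H]2[O:9][C@H:7]2[O:3][C@H:8]([CH2:4]N)[CH2:1][CH2:2][C@H:6]2[NH2:5])[C@@H](O)[C@@H](O)[C@@H]1N`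

Look at the ring C7-C6-C2-C1-C8-O3, whose O3 is bonded back to C7. It bears the amine N5 on C6, an aminomethyl group through C4 on C8, and the bridge oxygen O9 on C7, while C1 and C2 carry only hydrogens. What does this ring do? The step is a tetrahydropyran ring leaving its chair. From the chair the ring goes over to a twist-boat. OrbMol v2 (a neural network potential) yielded energies and geometries. Which chair do you begin from? The chair is the one in which O9 on C7 is axial, N5 on C6 is equatorial and C4 on C8 is equatorial. Whether this chair is the lower of the two was not computed.

A forecaster looked at this drawing and reasoned from the ring alone. The forecaster saw that C1 and C2 carry only hydrogens and judged that the ring ought to behave much like a plain oxygen-containing chair, with little strain to release on leaving it. In the starting chair, the reasoning ran, O3 could donate a lone pair into the bond from C7 to O9, and that stabilisation would weaken as the torsion around C7 and O3 distorted, adding a little to both the barrier and the end energy. N5 and C4 seemed comfortable at the start. At the top of the barrier the forecaster pictured eclipsing along C1-C2 and C2-C6 as the main cost, with the substituted C6 and C8 paying slightly extra, which put the barrier a little above that of the parent ring. The twist-boat, in this view, kept ring strain and partly lost the donation from O3, while N5 and C4 stayed roughly pseudo-equatorial. Yet the forecaster also thought that the amines could reorganise hydrogen bonds with the hydroxyl and amine groups of the central ring and recover part of the cost, and that the flexible C1 and C2 would limit the penalty, leaving the end point moderately above the start.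

Now you can hold that reasoning against the calculation. How tall is the climb? Barriers count from the starting form, as gas-phase electronic energy. The ring makes a climb of 9.5 kcal/mol to the saddle point. A single initial conformer underlies the barrier. The guess for the barrier, 10.5 kcal/mol, ended up 1.0 kcal/mol too high. And where does the path end? The second minimum sits 6.8 kcal/mol above the first. The forecast of 5.5 kcal/mol for the end minus the start lay 1.3 kcal/mol too low. From there the ring meets a barrier of 2.7 kcal/mol for the way back. The potential imitates ωB97M-V in def2-TZVPD. What happens to the ring's pucker along the path? In the chair the ring's puckering amplitude is 0.56 Å, at the top of the barrier 0.57 Å, in the twist-boat 0.70 Å. Other ways out of this chair, and the other chair, were not computed.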